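`C[C:7]#[C:2]C.CC(C)[S:5][OH:1]`

One change only: the group on S5 is isopropyl in `CC(C)SO` and pentafluorophenyl in `OSc1c(F)c(F)c(F)c(F)c1F`. The other reactant, `C[C:7]#[C:2]C`, stays unchanged, and each of its two alkyne carbons, C2 and C7, carries one methyl group. Written out with labels for the isopropyl member, the step is `C[C:7]#[C:2]C.CC(C)[S:5][OH:1]>>CC(C)[S@@:5](/[C:2](C)=[CH:7]/C)=[O:1]`. The pentafluorophenyl member ends at `C/C=C(\C)[S@@](=O)c1c(F)c(F)c(F)c(F)c1F`.

Going through the drawing atom by atom: O1-H1 breaks, C7-H1 forms and C2-S5 forms, all in the same step. O1 stays on S5 and is drawn with a double bond in the product, and the C2-C7 triple bond drops to a double bond. Note for later: the varied group stands directly on S5, an atom that gains a bond, and O1, the atom that gives up H1, is attached to that same sulfur. Swapping the group touches the reacting centre itself, with nothing in between.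

Questions to keep open. How high is the barrier in each member? At the transition state, how long is each of the three bonds, what charge sits on S5, and how evenly does H1 pass between O1 and C7? Where does each step end?

Before any energies, the convention for this whole note: energies are given in electronic energy at ωB97M-V/def2-TZVP//B3LYP-D3(BJ)/def2-SVP in the gas phase and a barrier is counted from the separated molecules, unless something else is named. On the barriers, from the pentafluorophenyl member to the isopropyl member the barrier in electronic energy above the separated molecules at ωB97M-V/def2-TZVP//B3LYP-D3(BJ)/def2-SVP in the gas phase goes down by 1.8 kcal/mol, from 19.2 kcal/mol to 17.4 kcal/mol.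

Next, each saddle point, and a word on terms for that: by bond order is meant the Wiberg bond order in the IAO basis, by charge the IAO charge, at B3LYP-D3(BJ)/def2-SVP. Start at the sulfur, where the group stands. The new bond there is C2-S5, and C2-S5 at the transition state of the isopropyl member, 2.39 Å, is shorter than that bond at the transition state of the pentafluorophenyl member, 2.45 Å. On S5 itself, the charge on S5 at the transition state of the pentafluorophenyl member, 0.65 e, is more positive than that at the transition state of the isopropyl member, 0.56 e. Then O1, attached to that sulfur, and the bond that breaks there: O1-H1 at the transition state of the isopropyl member, 1.18 Å, is shorter than that bond at the transition state of the pentafluorophenyl member, 1.24 Å. Then C7, the carbon that takes up H1: C7-H1 at the transition state of the pentafluorophenyl member, 1.36 Å, is shorter than that bond at the transition state of the isopropyl member, 1.43 Å. Away from S5, the two members are about the same in the charge on C7, the charge on O1 and the charge on H1, all at the transition state.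

How evenly does H1 pass from O1 to C7? O1-H1 and C7-H1 are about equally far along at the transition state of the pentafluorophenyl member, and O1-H1 and C7-H1 are about equally far along at the transition state of the isopropyl member. As for the place of the saddle point along the path, the transition state is central in both members.

Where does each step end? The reaction energy in electronic energy between the separate, relaxed molecules of the two sides at ωB97M-V/def2-TZVP//B3LYP-D3(BJ)/def2-SVP in the gas phase for the pentafluorophenyl member, -23.7 kcal/mol, is higher than that for the isopropyl member, -28.5 kcal/mol.

For a second look at the two barriers, the barrier in electronic energy above the separated molecules at B3LYP-D3(BJ)/def2-SVP in the gas phase for the pentafluorophenyl member, 12.9 kcal/mol, is higher than that for the isopropyl member, 11.5 kcal/mol.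

Does the O1-H1 distance at the transition state go along with the barrier here?

In this pair the lower barrier in electronic energy above the separated molecules at ωB97M-V/def2-TZVP//B3LYP-D3(BJ)/def2-SVP in the gas phase goes with the shorter O1-H1 distance at the transition state.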